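`O=[c:9]1[o:3][n:2][c:6](-[c:8]2ccc(OC(F)(F)F)o2)[o:4]1`

A: Start with the ring. C6 carries the furan ring through C8, and that furan bears a trifluoromethoxy group on its other carbon next to the ring oxygen. C9 is the carbonyl carbon, with O3 and O4 on either side of it, and N2 stands between O3 and C6.

B: N2 has its two ring neighbours and bears no substituent. What is the step?

A: As drawn, it is `O=[c:9]1[o:3][n:2][c:6](-[c:8]2ccc(OC(F)(F)F)o2)[o:4]1>>O=[C:9]=[O:3].FC(F)(F)Oc1cc[c:8]([N:2]=[C:6]=[O:4])o1`.

B: Then C8-N2 forms, while C8-C6, N2-O3 and C9-O4 break. The right-hand side has C9 and O3 in carbon dioxide, and N2, C6 and O4 in the isocyanate on C8.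

A: The step drawn here, read from left to right, is a loss of carbon dioxide from a dioxazolone to an isocyanate (the Lossen type).

B: How high is the saddle point of this step, and how far does that number differ from one level to another? Where do the geometries come from?

A: The saddle point and the minima on both sides were optimised at B3LYP-D3(BJ)/def2-SVP, and every other level is a single point on those geometries. Unless the sentence names something else, read every energy as electronic energy at B3LYP-D3(BJ)/def2-SVP in the gas phase and every barrier as measured from the reactant at its lowest located minimum.

B: What does the geometry's own level give?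

A: The calculation gives a 40.5 kcal/mol barrier at B3LYP-D3(BJ)/def2-SVP in the gas phase, in electronic energy, above the reactant at its lowest located minimum. For the two sides it has a -43.7 kcal/mol reaction energy at B3LYP-D3(BJ)/def2-SVP in the gas phase, in electronic energy, between the separate, relaxed molecules of the two sides.

B: Next the other basis set, B3LYP-D3(BJ)/def2-TZVP. What comes out on the same geometries?

A: The saddle point stands at a 36.4 kcal/mol barrier at B3LYP-D3(BJ)/def2-TZVP//B3LYP-D3(BJ)/def2-SVP in the gas phase, in electronic energy, above the reactant at its lowest located minimum. The two sides are separated by a -47.0 kcal/mol reaction energy at B3LYP-D3(BJ)/def2-TZVP//B3LYP-D3(BJ)/def2-SVP in the gas phase, in electronic energy, between the separate, relaxed molecules of the two sides. Going from B3LYP-D3(BJ)/def2-SVP to B3LYP-D3(BJ)/def2-TZVP//B3LYP-D3(BJ)/def2-SVP, in electronic energy in the gas phase, lowers the barrier, counted from the reactant at its lowest located minimum, by 4.1 kcal/mol.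

B: That leaves the other functional and its own basis set, M06-2X/6-31G(d). What are its values?

A: On the same geometries the saddle point comes to a 51.0 kcal/mol barrier at M06-2X/6-31G(d)//B3LYP-D3(BJ)/def2-SVP in the gas phase, in electronic energy, above the reactant at its lowest located minimum. The two sides are separated by a -35.2 kcal/mol reaction energy at M06-2X/6-31G(d)//B3LYP-D3(BJ)/def2-SVP in the gas phase, in electronic energy, between the separate, relaxed molecules of the two sides. Going from B3LYP-D3(BJ)/def2-SVP to M06-2X/6-31G(d)//B3LYP-D3(BJ)/def2-SVP, in electronic energy in the gas phase, raises the barrier, counted from the reactant at its lowest located minimum, by 10.5 kcal/mol. Outside that comparison, ωB97M-V/def2-TZVP, which benchmarks usually find more accurate, gives this step a barrier of 43.8 kcal/mol and a reaction energy of -40.9 kcal/mol on the same geometries.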